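In `CN(C)C(=O)[C@H:3]1O[CH2:7][CH:2]=[CH:1]1>>CN(C)C(=O)[c:3]1o[cH:7][cH:2][cH:1]1.[H][H]`, one bond has to be made, H3-H7, and two have to be broken, H3-C3 and C7-H7. The step drawn here, read from left to right, is a loss of dihydrogen from a five-membered ring (a 1,4-elimination across the ring). The reactant `CN(C)C(=O)[C@@H:3]1[CH:1]=[CH:2][CH2:7]O1` is a dihydrofuran: a five-membered ring of four carbon atoms and one oxygen atom, with a dimethylamide group as its one side chain. The products are `CN(C)C(=O)[c:3]1[cH:1][cH:2][cH:7]o1`, a furan that carries the same dimethylamide group, and dihydrogen, `[H][H]`. The ring of the reactant runs from C3 through the ring oxygen to C7, on to C2 and C1, and back to C3.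

C3 carries four groups as drawn: H3, the ring oxygen, C1 and the carbonyl carbon of the dimethylamide group. It is a stereocentre in the reactant and a ring carbon with three neighbours in the product. C7 is a methylene carbon joined to the ring oxygen and to C2; H7 is one of its two hydrogens, and the other stays on C7 in the product. Both carbons that give up a hydrogen are thus bonded to the ring oxygen. C3 also stands next to the carbonyl carbon, whereas C7 bears hydrogen alone besides its two ring neighbours. C1 and C2 are the two alkene carbons, each with one hydrogen of its own; C1 is bonded to C3 and C2 to C7, so the double bond of the reactant lies between the two carbons that give up a hydrogen.

Three ring bonds change their order in the same step. As the furan is drawn, C3-C1 rises to a double bond, C2-C7 rises to a double bond, and C1-C2 drops to a single bond. The new bond H3-H7 joins a hydrogen from C3 to a hydrogen from C7, the two atoms on either side of the ring oxygen, and the dihydrogen leaves as a separate molecule. The ring oxygen stays bonded to C3 and C7. The dimethylamide group, with its carbonyl and its nitrogen bearing two methyl groups, is drawn unchanged on both sides and stays on C3.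

A bond's progress is the share made of its change in Wiberg bond order from end to end of the path; the energies, electronic, in the gas phase, at B3LYP-D3(BJ)/def2-SVP, count from the minimum at the reactant end of the path. The barrier comes to 49.6 kcal/mol, the reaction energy to +9.7 kcal/mol. At the saddle point H3-H7 measures 1.07 Å (bond order 0.41), H3-C3 measures 1.51 Å (bond order 0.45) and C7-H7 measures 1.49 Å (bond order 0.48). The 128 steps of its class, computed alike, have a median of 47% for how far the three forming and breaking bonds have come at the saddle point, and eight of ten lie between 45% and 55%; here it is 47% on the mean: this step lies inside that span. Up to a reaction energy of +10.1 kcal/mol, their median, these steps make up the less uphill half, with saddle points at a median of 45%; the other half at 48%: in this class the bonds have come less far at the saddle points of the less uphill steps; this step is of the less uphill half. Beside two other classes computed alike, from the most downhill on, each with its median reaction energy and the median of how far the bonds have come at its saddle points: 57 steps of the kind a 1,3-dipolar cycloaddition of an azomethine imine to an alkyne: -58.7 kcal/mol, 24%; 68 steps of the kind a [2+2] cycloaddition of two ketenes to a cyclobutane-1,3-dione: -27.8 kcal/mol, 39%; this step's own class, 128 steps: +10.1 kcal/mol, 47%. In this step's class the bonds have come within 8 points of the class's median in eight of ten or more of the steps: so much to allow for on a next step of the class; less far the less uphill that next step is.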